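`C[BH-:8](C)[N+:7](C(F)(F)F)=[CH2:4]>>C[B:8](C)[N:7](C(F)(F)F)[CH3:4]`

`C[BH-:8](C)[N+:7](C1OCCO1)=[CH2:4]>>C[B:8](C)[N:7](C1OCCO1)[CH3:4]`

One class holds both reactions shown: taken from left to right as drawn, either one is a hydride shift from boron to carbon in the Lewis adduct of a borane and an imine.

One swap separates the two structures: the group on N7 is a trifluoromethyl group in the trifluoromethyl member and a 1,3-dioxolan-2-yl group in the 1,3-dioxolan-2-yl member. Left-hand side, same for both members: a single molecule. B8 carries two methyl groups and H8, is bonded to N7, and has the formal minus charge. N7 has the formal plus charge and holds C4, a methylene carbon with two hydrogens, by a double bond. Right-hand side, again a single molecule, with no formal charges: B8 has three bonds, to its two methyl groups and to N7, and C4 is a methyl group on N7, with H8 as its third hydrogen. Bond changes, told once for both: the C4-H8 bond forms, the B8-H8 bond breaks, and C4-N7 drops to a single bond. The changed group sits directly on N7 on both sides, on an atom whose bonds change, and B8 and C4 are its neighbours across N7. The trifluoromethyl group is attached through its carbon bearing three fluorines, the 1,3-dioxolan-2-yl group through the carbon between the two oxygens of its five-membered ring.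

For both members the reaction energy is taken between the reactant and the product, each at its lowest located minimum, right-hand side less left-hand side; the reaction energies compared are electronic ones, from the single level B3LYP-D3(BJ)/def2-SVP; reactants and products keep their gas-phase structures, and the solvent model is applied to these in a single-point calculation; two reaction energies within 1.0 kcal/mol of each other are too close to call; otherwise the more negative one is named as the lower.

The trifluoromethyl member's reaction energy in the gas phase amounts to -47.6 kcal/mol, the 1,3-dioxolan-2-yl member's to -40.2 kcal/mol: the trifluoromethyl member is lower in reaction energy by 7.4 kcal/mol.

The trifluoromethyl member has a reaction energy of -42.4 kcal/mol in a conductor-like polarizable continuum model of acetonitrile, the 1,3-dioxolan-2-yl member one of -35.0 kcal/mol; the difference comes to 7.4 kcal/mol, and the lower value belongs to the trifluoromethyl member.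

Run the 1,3-dioxolan-2-yl member's reaction forwards and the trifluoromethyl member's backwards, on paper: the energy of that exchange is the 1,3-dioxolan-2-yl member's reaction energy less the trifluoromethyl member's.

As the medium changes, the trifluoromethyl member's reaction energy shifts by +5.2 kcal/mol, the 1,3-dioxolan-2-yl member's by +5.2 kcal/mol; the difference is +7.4 kcal/mol both times: unchanged to the tenth.

From 80 reactions of this class 115 pairs were formed and counted: one reaction energy shifts by 5.5 kcal/mol and a pair's difference by 0.6 kcal/mol (median sizes); in eight pairs out of ten the difference changes by 1.0 kcal/mol at most; a lower member can be named in the gas phase in 79 pairs: in the conductor-like model of acetonitrile the same member is lower in 69, the other in none, and the call is too close in 10; this pair was itself counted.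

If the pair is a new one of this class, take the difference in the conductor-like model of acetonitrile to be its value in the gas phase: within 1.0 kcal/mol of that value eight times out of ten; the lower member stays the lower in 69 of 79 pairs that can be ranked; one reaction energy alone shifts by 5.5 kcal/mol in the median, at least double the 0.6 kcal/mol of a difference; the counts compare one setting with the other and give no verdict on the continuum model.

In this pair the difference is the same to the tenth at both settings, within the rule's 1.0 kcal/mol; and the trifluoromethyl member keeps the lower reaction energy from the gas phase to the conductor-like model of acetonitrile.

How often such an estimate holds was counted on some computed cases of the class; for further cases it may hold less often.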